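Question: how high is the barrier for the transfer of two hydrogens from `[BH3-:1][NH3+:4]` to `C/[N:9]=[CH:8]/c1ccncc1`, and what does each way of quoting it give?

Read the structures as drawn. In the donor, B1 bears H1 and a formal negative charge, while its neighbour N4 bears H4 and a formal positive charge. In the acceptor, C8 carries a pyridyl ring and N9 carries a methyl group, and the two are joined by a double bond. H1-C8 and H4-N9 are the new bonds. B1-H1 and H4-N4 are lost. C8-N9 drops to a single bond. The products are `BN` and `CNCc1ccncc1`.

The forecaster reasoned that the hydrogen on boron would travel as a hydride to the imine carbon and that the hydrogen on nitrogen would travel as a proton to the imine nitrogen. It reasoned that the pyridyl ring should help hydride delivery and that the methyl group should keep the nitrogen basic. The forecaster thought that the well-matched polarity would limit the barrier, while the strong bonds to hydrogen in the donor would have to be stretched. For the reaction energy, the forecaster expected a large release from saturating the double bond, which should be offset in part by the cost of converting the donor.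

First the convention: the level is ωB97M-V/def2-TZVP//B3LYP-D3(BJ)/def2-SVP in the gas phase and the energies are given in electronic energy, unless something else is named; a barrier is counted from the separated molecules. For this saddle point the calculation gives a barrier in electronic energy above the separated molecules at ωB97M-V/def2-TZVP//B3LYP-D3(BJ)/def2-SVP in the gas phase that comes to 13.9 kcal/mol. The blind forecast of 22.0 kcal/mol for the barrier in electronic energy above the separated molecules at ωB97M-V/def2-TZVP//B3LYP-D3(BJ)/def2-SVP in the gas phase came out 8.1 kcal/mol too high. Between the two sides lies a reaction energy in electronic energy between the separate, relaxed molecules of the two sides at ωB97M-V/def2-TZVP//B3LYP-D3(BJ)/def2-SVP in the gas phase that comes to -26.5 kcal/mol. As to that quantity, the blind forecast of -19.0 kcal/mol for the reaction energy in electronic energy between the separate, relaxed molecules of the two sides at ωB97M-V/def2-TZVP//B3LYP-D3(BJ)/def2-SVP in the gas phase came out 7.5 kcal/mol too high.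

Now the kind of energy. Zero-point energy is the vibrational energy that a molecule keeps even in its lowest vibrational state. Including it yields a barrier in electronic energy with zero-point energy above the separated molecules at ωB97M-V/def2-TZVP//B3LYP-D3(BJ)/def2-SVP in the gas phase that comes to 12.1 kcal/mol. The thermal step leads to a barrier in enthalpy above the separated molecules at ωB97M-V/def2-TZVP//B3LYP-D3(BJ)/def2-SVP in the gas phase that comes to 11.3 kcal/mol. Next comes a barrier in free energy (harmonic, 1 atm) above the separated molecules at ωB97M-V/def2-TZVP//B3LYP-D3(BJ)/def2-SVP in the gas phase that comes to 23.1 kcal/mol. Treating the low modes differently leaves a barrier in free energy (low modes after Grimme, 1 atm) above the separated molecules at ωB97M-V/def2-TZVP//B3LYP-D3(BJ)/def2-SVP in the gas phase that comes to 23.8 kcal/mol. Changing the standard state as well leaves a barrier in free energy (low modes after Grimme, 1 M) above the separated molecules at ωB97M-V/def2-TZVP//B3LYP-D3(BJ)/def2-SVP in the gas phase that comes to 21.9 kcal/mol.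

Finally the level of theory: with the saddle point and the minima on both sides kept as optimised at B3LYP-D3(BJ)/def2-SVP, the barrier in electronic energy above the separated molecules in the gas phase comes to 6.8 kcal/mol at B3LYP-D3(BJ)/def2-SVP, 11.0 kcal/mol at B3LYP-D3(BJ)/def2-TZVP, 4.2 kcal/mol at PBE0-D3(BJ)/def2-SVP, 7.7 kcal/mol at PBE0-D3(BJ)/def2-TZVP and 13.9 kcal/mol at ωB97M-V/def2-TZVP. Within one functional, in electronic energy in the gas phase, the change from B3LYP-D3(BJ)/def2-SVP to B3LYP-D3(BJ)/def2-TZVP//B3LYP-D3(BJ)/def2-SVP raises the barrier, counted from the separated molecules, by 4.2 kcal/mol. With the other functional, in electronic energy in the gas phase, the change from B3LYP-D3(BJ)/def2-SVP to PBE0-D3(BJ)/def2-SVP//B3LYP-D3(BJ)/def2-SVP lowers the barrier, counted from the separated molecules, by 2.6 kcal/mol.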